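How high is the barrier when this molecule turns about the bond between its ring systems? Start with the drawing.

`[cH:11]1c(C(F)(F)F)n[n:6](-[c:10]2ccc(S(=O)(N)=O)c[cH:4]2)[c:9]1-[c:3]1[c:5]([OH:7])cc2occc2[c:2]1[O:1][CH3:8]`

Find C3-C9, the bond joining a benzene ring fused to a furan to a five-membered pyrazole ring; that is the axis you will follow. The step is a biaryl-type turn through the plane. What stands beside that axis? Of the four atoms beside the axis, C5 bears a hydroxy group, C2 bears a methoxy group, C11 bears a hydrogen and N6 bears an aryl ring. Going through the plane brings C2 past C11 and C5 past N6. Behind the energies and structures stands a neural network potential named OrbMol v2.

A forecaster studied this drawing and judged that the rings started far from coplanar, because the aryl ring on N6 and the oxygens O1 and O7 could not share a plane. The forecaster pictured the sulfonamide-bearing ring stacked loosely against the benzofuran face, with the hydroxyl hydrogen leaning toward a neighbouring pi cloud, which gave a start a little short of perpendicular. On the passage itself the methoxy side looked cheap, for O1 met only H11 and the fused furan pushed the methyl out of the way. The costly contact seemed to be O7 against N6 and C10. That cost looked payable, as the hydroxyl hydrogen could turn away and the aryl ring on N6 could stand perpendicular to the pyrazole; the forecaster mistakenly pictured it showing only its edge, whereas a ring so turned shows its face to the passing O7. The forecaster also counted on the splayed substituents of the five-membered ring and on bending at C9 and C3 to relieve strain, while conjugation regained at the flat form was offset by the lost stacking contact. The forecast was therefore a substantial barrier, though short of a locking one.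

Turn now to the calculation and follow the axis through the motion. In the form it leaves the twist about C3-C9 is about 60°, at the saddle point 3°, in the form it reaches about 70°. The guess of 71° for the twist at the start was about 11° too wide. At the transition state the torsion angle C2-C3-C9-N6 comes to 176°. Where C2 passes C11, the nearest approach is O1···H11 at 2.08 Å. On the edge where C5 faces N6, the closest contact at the saddle point is O7···C10 at 2.53 Å. The group joined through O1-C2 turns as well. N6-C10 turns as well on the way. What does the whole passage cost? Counting starts at the first minimum, in gas-phase electronic energy. The computation finds a barrier of 16.3 kcal/mol. A single starting conformer lies behind the barrier. The guess for the barrier, 15.0 kcal/mol, came out 1.3 kcal/mol too low. The potential approximates ωB97M-V in def2-TZVPD. The end minus the start is 0.6 kcal/mol, too little to call one the lower. A second flat form, C2 beside N6, was left out.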